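Start at the reactant end of the path, where no bond has begun to change and the two molecules are still exactly as drawn: `[CH2:2]=[O+:6][O-:1].CC[OH:4]>>CC[O:4][CH2:2][O:6][OH:1]`. The step drawn here, read from left to right, is a gas-phase addition of the O-H bond of a single water or alcohol molecule across a carbonyl oxide.

Left side. The carbonyl oxide `[CH2:2]=[O+:6][O-:1]` is a chain of three heavy atoms, in the order C2, O6, O1. C2 is a methylene end: it carries two hydrogens, and its remaining bond is the double bond to O6. O6 is the middle atom, with a formal positive charge, and it is joined to O1 by a single bond. O1 is the terminal oxygen, with a formal negative charge and no hydrogen on it. The alcohol is ethanol, `CC[OH:4]`. O4 carries H4 on one side and the ethyl group on the other. The carbon bonded to O4 is a methylene carbon bearing a methyl group.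

Right side. The product `CC[O:4][CH2:2][O:6][OH:1]` is one open chain: ethyl group, O4, C2, O6, O1, H4. It has no formal charges.

Now the bookkeeping for the step, atom by atom. Two bonds form and one breaks. C2-O4 forms, joining the alcohol oxygen to the methylene end of the carbonyl oxide. O1-H4 forms, giving the terminal oxygen a hydrogen. O4-H4 breaks, taking that same hydrogen off the alcohol oxygen. H4 therefore moves from O4 to O1 in the same step, while O4 picks up C2 as its new neighbour and keeps its ethyl group. C2-O6 drops to a single bond, and C2 ends up with four single bonds: two to hydrogens, one to O4, one to O6. The oxygen-oxygen bond is drawn single on both sides.

Note for later, what sits on the reacting atoms as drawn: two hydrogens on C2, the ethyl group on O4, and on O6 and O1 nothing beyond the chain itself.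

Energies are electronic, at B3LYP-D3(BJ)/def2-SVP in the gas phase, counted from the complex of the two partners; how far a bond has come means the share made of its change in Wiberg bond order between the path's two ends. 2.9 kcal/mol is the barrier, -41.2 kcal/mol the reaction energy. At the saddle point C2-O4 measures 2.05 Å (bond order 0.31), O1-H4 measures 1.58 Å (bond order 0.21) and O4-H4 measures 1.04 Å (bond order 0.67). 19%: so far, on the mean, the three forming and breaking bonds have come at the saddle point; over 79 steps of the class, computed alike, the median is 27%, and the middle eight tenths run from 20% to 32%: this step lies at the lower edge of that span, within a point of its end. Halved at the median of their reaction energies, -31.0 kcal/mol, these steps show a median of 23% at the saddle points of the more downhill half and of 29% in the other half: in this class the bonds have come less far at the saddle points of the more downhill steps; this step is of the more downhill half. Three classes computed alike, in the order of their median reaction energies, each with that median and with the median of how far the bonds have come at its saddle points: 231 steps of the kind a diimide reduction of an alkene: -71.4 kcal/mol, 21%; this step's own class, 79 steps: -31.0 kcal/mol, 27%; 276 steps of the kind a retro-hetero-Diels-Alder loss of sulfur dioxide from a sultine to a diene: +7.3 kcal/mol, 55%. Within 7 points of the median of this step's class: there lie eight of ten or more of its steps, and so much a next step of the class has to allow for; less far the more downhill that next step is.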